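In the reactant `CC(=O)OC[C:8]1=[C:6](C)[CH2:1][N:5]=[N:9][CH2:4]1`, C6 carries a methyl group and C8 carries an acetoxymethyl group, whose methylene links C8 to the oxygen of an acetate ester. The step as drawn is `CC(=O)OC[C:8]1=[C:6](C)[CH2:1][N:5]=[N:9][CH2:4]1>>CC(=O)OC[C:8]([C:6](C)=[CH2:1])=[CH2:4].[N:5]#[N:9]`. The step drawn here, read from left to right, is a retro-Diels-Alder loss of dinitrogen from a 3,6-dihydropyridazine to a diene. The reactant is a six-membered ring of four carbons and two nitrogens: C8 and C6 share the ring's carbon-carbon double bond, C1 joins C6 to N5, N5 and N9 share the nitrogen-nitrogen double bond, and C4 joins N9 to C8. C1 and C4 are ring methylene carbons, each bonded to one nitrogen and bearing two hydrogens and no further group. On the product side stand two separate molecules. One is `[CH2:1]=[C:6](C)[C:8](=[CH2:4])COC(C)=O`, an open-chain diene with the carbon chain C1, C6, C8, C4. The other is dinitrogen, `[N:5]#[N:9]`, made of N5 and N9. C1-N5 breaks and C4-N9 breaks. C1-C6 rises to a double bond, C8-C4 rises to a double bond, C6-C8 drops to a single bond, and N9-N5 rises to a triple bond. Electronic energies in the gas phase are used throughout; the geometries come from B3LYP-D3(BJ)/def2-SVP and stay the same at both levels; reaction energies are differences between the separate, relaxed molecules of the two sides. The reaction energy of this step is -32.5 kcal/mol at B3LYP/def2-SVP, -28.7 kcal/mol at B3LYP-D3(BJ)/def2-SVP; the shift is +3.8 kcal/mol. Over 345 counted steps of this class, shifts run from +3.3 kcal/mol to +5.6 kcal/mol in eight cases of ten, with a median of +3.9 kcal/mol; this step, one of those counted, lies inside that span. Given a further step of the class, add 3.9 kcal/mol to the value at B3LYP/def2-SVP, and the result estimates that step's reaction energy at B3LYP-D3(BJ)/def2-SVP; 1.7 kcal/mol is the margin, as far as that span reaches from the median; that margin is on the change of level alone. On this step: -32.5 kcal/mol plus 3.9 kcal/mol gives -28.6 kcal/mol; the value computed at B3LYP-D3(BJ)/def2-SVP is -28.7 kcal/mol, a gap of 0.1 kcal/mol, inside the margin. B3LYP-D3(BJ)/def2-SVP puts this step's reaction energy too high: on the same geometries ωB97M-V/def2-TZVP gives -34.5 kcal/mol.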